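Bonds to make and bonds to break, read off `c1co[c:1]([B:6]2OCCO2)c1.C1CC1[C:3](=[O:9])[OH:5]>>c1co[cH:1]c1.C1CO[B:6]([O:9][C:3](C2CC2)=[O:5])O1`: B6-O9 and C1-H5 form, B6-C1 and H5-O5 break. The step drawn here, read from left to right, is a protonolysis of a carbon-boron bond by a carboxylic acid through a six-membered ring.

What do the two partners bring to this exchange? In the boronate, B6 is bonded to C1, the furan carbon next to the ring oxygen, and B6 also belongs to a five-membered ring with two oxygens and two carbons. In the acid, C3 carries O9 as its double-bonded oxygen and O5 as the oxygen that holds H5. As drawn, C3-O9 drops to a single bond and O5-C3 rises to a double bond. The acid's two oxygens thus trade roles: one ends on boron, and the other gives up its hydrogen to carbon.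

How high is the pass between these two ends, and how many numbers can go by the name of its barrier? An energy needs its terms. Here the level is ωB97M-V/def2-TZVP//B3LYP-D3(BJ)/def2-SVP in the gas phase, energies are told in electronic energy and a barrier is measured from the separated molecules, save where something else is named. In the calculation, the saddle point that joins the reacting atoms in one ring carries a 15.0 kcal/mol barrier at ωB97M-V/def2-TZVP//B3LYP-D3(BJ)/def2-SVP in the gas phase, in electronic energy, above the separated molecules.

From where else can the count begin? Two partners that meet can rest in a complex, the minimum at the reactant end of the path, and the count can start from there. The same saddle point then stands at a 23.0 kcal/mol barrier at ωB97M-V/def2-TZVP//B3LYP-D3(BJ)/def2-SVP in the gas phase, in electronic energy, above the complex of the two partners.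

How far apart do the two zeros lie on the surface where the structures were optimised? Counted from the complex of the two partners the barrier in electronic energy at B3LYP-D3(BJ)/def2-SVP in the gas phase is 10.8 kcal/mol higher than counted from the separated molecules. One caution: in a basis of this size each partner borrows the other's basis functions once the two are close, which lowers the complex and the transition state by a few kcal/mol against the separated molecules (basis-set superposition).

The starting point is settled, and the method remains open. What do other methods give on these very structures? One set of structures, the saddle point and the minima on both sides as optimised at B3LYP-D3(BJ)/def2-SVP, gives a barrier in electronic energy above the separated molecules in the gas phase of 8.6 kcal/mol at B3LYP-D3(BJ)/def2-SVP, 9.9 kcal/mol at B3LYP-D3(BJ)/6-31G(d), 15.6 kcal/mol at M06-2X/6-311+G(d,p), 10.6 kcal/mol at M06-2X/6-31G(d) and 15.0 kcal/mol at ωB97M-V/def2-TZVP.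

How does each one stand against the method of the geometry? With the functional kept and the basis set changed, set against B3LYP-D3(BJ)/def2-SVP, B3LYP-D3(BJ)/6-31G(d)//B3LYP-D3(BJ)/def2-SVP raises the barrier, counted from the separated molecules, by 1.3 kcal/mol; both barriers are in electronic energy in the gas phase. With the functional changed as well, set against B3LYP-D3(BJ)/def2-SVP, M06-2X/6-31G(d)//B3LYP-D3(BJ)/def2-SVP raises the barrier, counted from the separated molecules, by 2.0 kcal/mol; both barriers are in electronic energy in the gas phase. That same functional with its other basis set comes next: set against B3LYP-D3(BJ)/def2-SVP, M06-2X/6-311+G(d,p)//B3LYP-D3(BJ)/def2-SVP raises the barrier, counted from the separated molecules, by 7.0 kcal/mol; both barriers are in electronic energy in the gas phase.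

Where does the step lead, once furan `c1ccoc1` has left the boron compound `O=C(OB1OCCO1)C1CC1` behind?

The path has a reaction energy of -12.2 kcal/mol at ωB97M-V/def2-TZVP//B3LYP-D3(BJ)/def2-SVP in the gas phase, in electronic energy, between the minima at the two ends of the path. The step shows a reaction energy of -12.5 kcal/mol at B3LYP-D3(BJ)/def2-SVP in the gas phase, in electronic energy, between the minima at the two ends of the path.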